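Notes on the silyl ring and the alkyne. Start at the reactant end of the path, with every bond as drawn on the left of this reaction: `C[Si](C)(C)[C:6]1=[CH:9][CH2:12][CH2:7][CH:13]=[CH:11]1.[CH:4]#[CH:5]>>C[Si](C)(C)[c:6]1[cH:9][cH:12][cH:7][cH:13][cH:11]1.[CH2:4]=[CH2:5]`.

The ring partner is `C[Si](C)(C)[C:6]1=[CH:9][CH2:12][CH2:7][CH:13]=[CH:11]1`, a six-membered carbon ring. Going round it: C6 carries the trimethylsilyl group and has a double bond to C9, C9 is joined to C12, C12 to C7, C7 to C13, C13 has a double bond to C11, and C11 is joined back to C6. The two saturated ring carbons, C12 and C7, are neighbours. H12 is one of the hydrogens on C12 and H7 is one of the hydrogens on C7. The other partner is `[CH:4]#[CH:5]`, with the triple bond C4-C5.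

As drawn, from left to right, this step is a transfer of two hydrogens from a cyclohexadiene to an alkyne, drawn as one step.

Reading the right side against the left: H12 leaves C12 and ends up on C4, and H7 leaves C7 and ends up on C5. Two bonds form, H12-C4 and H7-C5, and two break, H12-C12 and C7-H7. The products are `C[Si](C)(C)[c:6]1[cH:9][cH:12][cH:7][cH:13][cH:11]1`, with the trimethylsilyl group still on C6, and `C=C`. Still open: where the transition state lies, how the four changes run against each other, and what the climb costs.

Conventions for everything below: energies are given in electronic energy at B3LYP-D3(BJ)/def2-SVP in the gas phase and a barrier is counted from the complex of the two partners, unless something else is named. Also, the bond orders are of Wiberg's kind, in the IAO basis.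

Now the path. Where does the transition state lie? 49% of the stretch of the path in which the bonds change lies before the transition state. And how far have the bond changes come by then? Judged by how far the bond changes have come at the transition state, 34% on average (under 40% early, over 60% late), the transition state is early; the per cent of the stretch says where it lies on the way, which is another measure.

Do H12-C4 and H7-C5 change together or one after the other, and what about C7-H7 and H12-C12? Along the path H12-C4 and H7-C5 change together, and along the path C7-H7 and H12-C12 change together. H12-C4, H7-C5, H12-C12 and C7-H7 are about equally far along at the transition state.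

Take H12 and H7 now, each with its old carbon and its new one: in the calculation, the point at 51% of the stretch of the path in which the bonds change has an electronic energy at B3LYP-D3(BJ)/def2-SVP in the gas phase of 27.3 kcal/mol above the complex of the two partners, with 1.48 Å for H12-C4 (bond order 0.36), 1.49 Å for H7-C5 (0.35), 1.28 Å for H12-C12 (0.56), 1.28 Å for C7-H7 (0.57). The path has a single stage.

How high is the barrier? The calculation gives a 27.5 kcal/mol barrier above the complex of the two partners, in electronic energy at B3LYP-D3(BJ)/def2-SVP in the gas phase. Beside it stands a 37.1 kcal/mol barrier above the complex of the two partners, in electronic energy at ωB97M-V/def2-TZVP//B3LYP-D3(BJ)/def2-SVP in the gas phase.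

Back to C12 and C7, the carbons that give up H12 and H7, and to C4 and C5, which take them up: the point at 100% of the stretch of the path in which the bonds change has an electronic energy at B3LYP-D3(BJ)/def2-SVP in the gas phase of 33.5 kcal/mol below the complex of the two partners, with 1.08 Å for H12-C4 (bond order 0.90), 1.08 Å for H7-C5 (0.90), 1.87 Å for H12-C12 (0.05), 1.87 Å for C7-H7 (0.05). At 100% of that stretch the path is not yet at its end: the energy there lies 21.8 kcal/mol above the minimum at the product end of the path. For the step as drawn, the calculation has a reaction energy that comes to -55.3 kcal/mol between the minima at the two ends of the path, in electronic energy at B3LYP-D3(BJ)/def2-SVP in the gas phase.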